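I begin with the drawing. The tert-butoxy reaction is `N#CC[N:6]=[N+:7]=[N-:2].CC(C)(C)O[C:5](C)=[CH2:8]>>CC(C)(C)O[C@@:5]1(C)[N:6](CC#N)[N:7]=[N:2][CH2:8]1`. The phenoxy reaction is `N#CC[N:6]=[N+:7]=[N-:2].C[C:5](Oc1ccccc1)=[CH2:8]>>C[C@@:5]1(Oc2ccccc2)[N:6](CC#N)[N:7]=[N:2][CH2:8]1`. The azide `N#CC[N:6]=[N+:7]=[N-:2]` is common to both. Its N6 carries a cyanomethyl group, N7 sits in the middle of the chain, and N2 is the bare end. The alkene partner is `[CH2:8]=[C:5](C)OC(C)(C)C` in one member and `[CH2:8]=[C:5](C)Oc1ccccc1` in the other. C8 is a bare methylene end. C5 carries a methyl group and the oxygen. Two bonds form: N6-C5 and N2-C8. C5-C8 drops to a single bond, and so does N6-N7. A ring of five atoms closes, with N6, N7, N2, C8 and C5 in it.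

Now I fix the change. The group on C5 differs: tert-butoxy in one member, phenoxy in the other. C5 gains a bond, so the change sits right on a reacting atom. The oxygen stands between C5 and the tert-butyl or phenyl part.

A blind forecast was made from the structures alone. The forecaster reasoned that the filled orbital of the alkene partner would donate into the empty orbital of the azide. It reasoned that the barrier should fall as the group on C5 becomes a better donor. It argued that a tert-butoxy group should be the stronger donor, because the phenyl ring would pull the oxygen's lone-pair density into itself. It expected C8 to be more nucleophilic with the tert-butyl group on oxygen. It thought that the tert-butyl group would cost something near C5. It judged that the electronic advantage should outweigh that cost. The forecaster concluded that the tert-butoxy member should have the lower barrier, and it guessed a size for the gap.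

Energies are given in electronic energy at ωB97M-V/def2-TZVP//B3LYP-D3(BJ)/def2-SVP in the gas phase and a barrier is counted from the separated molecules, unless something else is named. On the order of the two members, the blind forecast that the tert-butoxy member would have the lower barrier holds: the barrier in electronic energy above the separated molecules at ωB97M-V/def2-TZVP//B3LYP-D3(BJ)/def2-SVP in the gas phase for the phenoxy member, 17.9 kcal/mol, is higher than that for the tert-butoxy member, 16.7 kcal/mol. The blind forecast of 2.0 kcal/mol for the gap by which the tert-butoxy member would lie below the other, both barriers taken in electronic energy above the separated molecules at ωB97M-V/def2-TZVP//B3LYP-D3(BJ)/def2-SVP in the gas phase, came out 0.8 kcal/mol too large, which counts as a hit. In the calculation, the barrier in electronic energy above the separated molecules at ωB97M-V/def2-TZVP//B3LYP-D3(BJ)/def2-SVP in the gas phase of the tert-butoxy member lies 1.2 kcal/mol below that of the phenoxy member.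

Now I go to the transition states. The bond orders are of Wiberg's kind, in the IAO basis and the charges are IAO charges, at B3LYP-D3(BJ)/def2-SVP. The group that varies stands on C5. The bond to ask about is N6-C5, and then N2-C8. I take the tert-butoxy member: N2-C8 is further along than N6-C5 at the transition state of the tert-butoxy member. Turning to the other, at the transition state of the phenoxy member, N2-C8 is further along than N6-C5. As for the place on the path, the transition state is early in both members. Setting the two side by side, the two members are about the same in the share of its change in bond order that N6-C5 has made, the share of its change in bond order that N2-C8 has made, the charge on N6, the charge on N2, the charge on C5 and the charge on C8, all at the transition state.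

I go on to the products. The reaction energy in electronic energy between the separate, relaxed molecules of the two sides at ωB97M-V/def2-TZVP//B3LYP-D3(BJ)/def2-SVP in the gas phase for the phenoxy member, -32.7 kcal/mol, is lower than that for the tert-butoxy member, -31.1 kcal/mol.

One last check on the barriers. The barrier in electronic energy above the separated molecules at B3LYP-D3(BJ)/def2-SVP in the gas phase for the phenoxy member, 10.5 kcal/mol, is higher than that for the tert-butoxy member, 8.6 kcal/mol.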